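How does the four-membered ring in `CO[C:5]1=[C:6](OC)[C@H:4](OC(F)(F)F)[C:7]1=O>>CO[C:5](/[C:6](OC)=[CH:4]/OC(F)(F)F)=[C:7]=O` come open, and how high is the barrier to it?

One bond has to break and none has to form from scratch: C7-C4, the ring bond between the carbonyl carbon C7 and the saturated carbon C4, breaks. Three other bonds change their order. C7-C5 rises to a double bond, C6-C4 rises to a double bond, and C5-C6 drops to a single bond.

Let us read the reactant atom by atom. It is a cyclobutenone: C4, C5, C6 and C7 make up the ring, C5 and C6 share the ring double bond, and each of them carries a methoxy group. C7 is the carbonyl carbon, and its double bond to oxygen stays in place from start to finish. C4 bears one hydrogen and the trifluoromethoxy group, and it is the one stereocentre as drawn.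

On the drawing, the change takes two curved arrows: the pair of C7-C4 goes over to C6-C4, and the pair of the ring double bond C5-C6 goes over to C7-C5. Nothing is added and nothing leaves, so reactant and product are isomers.

Now read the product off those arrows. C7 has two double bonds, one to its oxygen and one to C5, so it is the middle carbon of a ketene. C5 keeps its methoxy group and is the ketene's other carbon. C6 keeps its methoxy group and is joined to C5 by a single bond. C4 keeps its hydrogen and its trifluoromethoxy group and now stands in a double bond to C6, so the stereocentre is gone. The product is an open-chain vinylketene, with its carbons running C7, C5, C6, C4 in a row.

Energies are electronic, at B3LYP-D3(BJ)/def2-SVP; the barrier is counted from the minimum at the reactant end of the path; each number in a solvent rests on single points at the gas-phase geometries and is set against the gas phase; 0.5 kcal/mol or less counts as about the same. The calculation gives the opening of this ring a barrier of 27.1 kcal/mol in the gas phase. For acetonitrile, the conductor-like model raises the barrier by 1.3 kcal/mol; SMD raises it by 1.8 kcal/mol. For toluene, the conductor-like model raises the barrier by 0.7 kcal/mol; SMD raises it by 1.2 kcal/mol. Acetonitrile leaves the barrier 0.6 kcal/mol above where toluene leaves it, both in the conductor-like model. The charges are IAO charges. The labelled atoms are the ring carbons of the reactant as drawn, C4, C5, C6 and C7: C7-C4 breaks, C7-C5 rises to a double bond, C6-C4 rises to a double bond, and C5-C6 drops to a single bond. Signs aside, the labelled atoms bear about as much charge at the transition state as at the reactant end of the path. In every 100 steps computed alike whose labelled atoms bear about as much charge, signs aside, at the transition state, acetonitrile in the conductor-like model lowers the barrier in 48, raises it in 17 and leaves it about the same in 35: this step belongs to the 17 with the higher barrier; in SMD acetonitrile raises this step's barrier.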